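`N#CC[N:1]=[N+:8]=[N-:4].CS(=O)(=O)[C:2](C)=[CH2:3]`

Two bonds have to be made here: N1-C3 forms and N4-C2 forms. Nothing is marked as breaking outright. The partners are the azide `N#CC[N:1]=[N+:8]=[N-:4]` and the alkene `CS(=O)(=O)[C:2](C)=[CH2:3]`, and the whole step written out is `N#CC[N:1]=[N+:8]=[N-:4].CS(=O)(=O)[C:2](C)=[CH2:3]>>CS(=O)(=O)[C@:2]1(C)[N:4]=[N:8][N:1](CC#N)[CH2:3]1`.

Reading the drawn structures. N1 is the azide nitrogen that carries the cyanomethyl group, N8 is the middle nitrogen with the formal positive charge, and N4 is the terminal nitrogen with the formal negative charge. On the alkene, C2 carries both the methyl group and the methylsulfonyl group, while C3 is the plain methylene end. So the substituted nitrogen joins the methylene end, and the terminal nitrogen joins the substituted carbon. In the product `C[C@:2]1(S(C)(=O)=O)[CH2:3][N:1](CC#N)[N:8]=[N:4]1`, N1-N8 drops to a single bond and C3-C2 drops to a single bond. C2 becomes a stereocentre bearing four different neighbours. At the saddle point the reacting atoms N1, N8, N4, C2 and C3 form a ring of five atoms.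

Note to self on how the geometries were obtained: the saddle point and the minima on both sides were optimised at B3LYP-D3(BJ)/def2-SVP in the gas phase, and every other level is a single point on those structures.

What is open at this point. How high is the barrier at the geometry's own level? What does each of the other levels give for the same saddle point? By how much does each one differ from the geometry's own level, and in which direction?

Convention for these notes: unless something else is named, an energy here is an electronic energy at B3LYP-D3(BJ)/def2-SVP in the gas phase, and a barrier is counted from the separated molecules.

Barriers, all levels side by side: with the saddle point and the minima on both sides kept as optimised at B3LYP-D3(BJ)/def2-SVP, the barrier in electronic energy above the separated molecules in the gas phase comes to 10.1 kcal/mol at B3LYP-D3(BJ)/def2-SVP, 13.5 kcal/mol at M06-2X/6-31G(d), 19.2 kcal/mol at M06-2X/def2-TZVP and 10.1 kcal/mol at PBE0-D3(BJ)/def2-SVP.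

Reaction energies next, starting with the geometry's own level, where the calculation gives a -34.4 kcal/mol reaction energy in electronic energy between the separate, relaxed molecules of the two sides at B3LYP-D3(BJ)/def2-SVP in the gas phase. The single points at the other three levels come now. For the next level in line the computed value is a -38.5 kcal/mol reaction energy in electronic energy between the separate, relaxed molecules of the two sides at M06-2X/6-31G(d)//B3LYP-D3(BJ)/def2-SVP in the gas phase. For the one after it the result is a -30.2 kcal/mol reaction energy in electronic energy between the separate, relaxed molecules of the two sides at M06-2X/def2-TZVP//B3LYP-D3(BJ)/def2-SVP in the gas phase. The remaining level yields a -41.9 kcal/mol reaction energy in electronic energy between the separate, relaxed molecules of the two sides at PBE0-D3(BJ)/def2-SVP//B3LYP-D3(BJ)/def2-SVP in the gas phase.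

Now the shifts in the barrier against the geometry's own level, same order. Going from B3LYP-D3(BJ)/def2-SVP to M06-2X/6-31G(d)//B3LYP-D3(BJ)/def2-SVP, in electronic energy in the gas phase, raises the barrier, counted from the separated molecules, by 3.4 kcal/mol. Going from B3LYP-D3(BJ)/def2-SVP to M06-2X/def2-TZVP//B3LYP-D3(BJ)/def2-SVP, in electronic energy in the gas phase, raises the barrier, counted from the separated molecules, by 9.1 kcal/mol. Going from B3LYP-D3(BJ)/def2-SVP to PBE0-D3(BJ)/def2-SVP//B3LYP-D3(BJ)/def2-SVP, in electronic energy in the gas phase, moves the barrier, counted from the separated molecules, by 0.0 kcal/mol, which counts as about the same.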